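`COC(=O)[c:9]1nc[cH:8][n:5][n:1]1.CN(C)C(=O)[C:6]#[CH:2]`

Bonds to keep track of: C9-C6 and C8-C2 on the making side, C9-N1 and N5-C8 on the breaking side, all in this drawing: `COC(=O)[c:9]1nc[cH:8][n:5][n:1]1.CN(C)C(=O)[C:6]#[CH:2]>>COC(=O)[c:9]1nc[cH:8][cH:2][c:6]1C(=O)N(C)C.[N:5]#[N:1]`. The step drawn here, read from left to right, is a Diels-Alder reaction of a triazine or pyridazine with an alkyne in which dinitrogen leaves in the same kinetic step. From the saddle point the path followed at this level leads down to the aromatic ring and dinitrogen and passes the bicyclic adduct's geometry without stopping at a minimum.

Left side, molecule by molecule. The triazine is a six-membered ring holding three nitrogens, two of them neighbours, with a methyl ester on one ring carbon. Its partner is a terminal alkyne whose other alkyne carbon bears a dimethylamide group. Right side. The pyridine is a six-membered ring holding one nitrogen, with the methyl ester and the dimethylamide group on neighbouring ring carbons. The second molecule there is dinitrogen.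

Now the labelled atoms. C9 is the ring carbon with the ester, and it stands between N1 and the unlabelled ring nitrogen. C8 carries a hydrogen, and its ring neighbours are N5 and an unlabelled carbon. C6 is the alkyne carbon bearing the carbonyl carbon of the amide, and C2 is the terminal alkyne carbon with its hydrogen. C9-C6 forms between the two carbons that carry the ester and the amide. C8-C2 forms between the two carbons that carry a hydrogen. C9-N1 breaks, and N5-C8 breaks. N1 and N5, bonded to each other in the triazine, are the two atoms of dinitrogen on the right. C6 and C2, joined by a triple bond in the alkyne, are neighbours in the pyridine. Round that ring from C9: the unlabelled nitrogen, the unlabelled carbon, C8, C2, C6.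

A reaction energy is the difference between the separate, relaxed molecules of the two sides; one set of geometries, optimised at B3LYP-D3(BJ)/def2-SVP, serves both levels; all energies are electronic energies in the gas phase. For this step the calculation gives a reaction energy of -104.7 kcal/mol at B3LYP-D3(BJ)/def2-SVP and of -107.2 kcal/mol at ωB97M-V/def2-TZVP, a shift of -2.5 kcal/mol. For this class (156 counted steps), the median shift is -2.1 kcal/mol and eight of ten fall between -3.2 kcal/mol and -1.1 kcal/mol; among those counted, this step lies inside that span. For a further step of this class, its reaction energy at B3LYP-D3(BJ)/def2-SVP less 2.1 kcal/mol stands for the one at ωB97M-V/def2-TZVP, usually to within 1.1 kcal/mol, as far as that span reaches from the median; the margin is on the shift between the two levels alone, not on how accurate either level is. This step by the rule: -104.7 kcal/mol less 2.1 kcal/mol comes to -106.8 kcal/mol; at ωB97M-V/def2-TZVP the calculation gives -107.2 kcal/mol, 0.4 kcal/mol away, inside the margin.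

How often such an estimate holds was counted on some computed cases of the class; for further cases it may hold less often.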